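Take the drawing first, and you will see what the reacting atoms carry: `O=[N+]([O-])c1ccc([C:7]#[N+:1][CH2-:4])cc1.C=[C:9]=[CH2:5]>>C=[C:9]1[C:7](c2ccc([N+](=O)[O-])cc2)=[N:1][CH2:4][CH2:5]1`. What sits where? C7 carries a nitrophenyl group and stands next to N1. N1 in turn is bonded to C4, a bare methylene end with a formal negative charge. On the other molecule, C9 is the central carbon, flanked by two methylene ends, and C5 is one of these. Partner A is `[CH2-:4][N+:1]#[C:7]c1ccc([N+](=O)[O-])cc1`, which bears N1, C4 and C7, and partner B is `C=[C:9]=[CH2:5]`, which bears C5 and C9. As drawn, from left to right, this step is a 1,3-dipolar cycloaddition of a nitrile ylide to an alkene.

Which bonds have to change? Two bonds form, C7-C9 and C4-C5. C7-N1 drops to a double bond, and C9-C5 drops to a single bond. The other double bond of C9 stays outside the ring. The product is drawn with a five-membered ring, and the nitrophenyl group stays on the ring carbon that is double-bonded to nitrogen.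

Now, what would you expect from these structures alone? Here is what one forecaster reasoned without any calculation. The forecaster reasoned that the nitrophenyl group would stabilise negative charge on C7. It reasoned that C7 should then act as a soft nucleophile. It judged C9 to be the most electrophilic carbon of partner B. The forecaster thought that C4 would have less driving force toward the plain end C5. It expected C7-C9 to be the bond further along at the transition state. The forecaster reasoned that the barrier would come mainly from bending the linear dipole. It also guessed a distance for each forming bond and a height for the barrier.

Let us go to the transition state. How long are the forming bonds there? The optimised structure has C7-C9 at 2.36 Å and C4-C5 at 2.58 Å at the transition state. The forecast of 2.20 Å for C7-C9 was 0.16 Å too short. For C4-C5, the forecast of 2.50 Å for C4-C5 was 0.08 Å too short, which counts as a hit.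

Next, how far has each bond come? By bond order is meant the Wiberg bond order in the IAO basis, by charge the IAO charge, at B3LYP-D3(BJ)/def2-SVP. In those terms the saddle point shows a C7-C9 bond order of 0.22 at the transition state and a C4-C5 bond order of 0.22. And C9-C5, the double bond of partner B? The same structure holds a C9-C5 bond order of 1.72. Put as progress, C7-C9 has covered 21% of the way to its product bond order, and C4-C5 has covered 22% of the way to its product bond order. The blind forecast that C7-C9 would be further along than C4-C5 at the transition state does not hold: C4-C5 and C7-C9 are about equally far along at the transition state. Where does that place the saddle point on the path? This is an early transition state, and the path runs in one stage.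

Which partner gives electrons on the way there? In the calculation, partner A has given up 0.10 e of charge at the transition state, and partner B has taken up 0.10 e of charge at the transition state.

Now the energies. Here the level is PBE0-D3(BJ)/def2-TZVP//B3LYP-D3(BJ)/def2-SVP in the gas phase, energies are told in free energy (low modes after Grimme, 1 M) and a barrier is measured from the complex of the two partners, save where something else is named. How high is the climb? The calculation gives a 12.1 kcal/mol barrier above the complex of the two partners, in free energy (low modes after Grimme, 1 M) at PBE0-D3(BJ)/def2-TZVP//B3LYP-D3(BJ)/def2-SVP in the gas phase. The blind forecast of 14.0 kcal/mol for the barrier in free energy (low modes after Grimme, 1 M) above the complex of the two partners at PBE0-D3(BJ)/def2-TZVP//B3LYP-D3(BJ)/def2-SVP in the gas phase was 1.9 kcal/mol too high, which counts as a hit.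

What does it cost to bend each partner into shape? The electronic distortion energy of partner A at B3LYP-D3(BJ)/def2-SVP in the gas phase, 9.6 kcal/mol, is larger than that of partner B, 6.9 kcal/mol. How do those costs meet the attraction between the partners? The 9.6 kcal/mol of electronic energy to distort partner A, the 6.9 kcal/mol of electronic energy to distort partner B and the electronic interaction energy of -11.6 kcal/mol between them add up to the barrier of 4.9 kcal/mol in electronic energy above the separated molecules at B3LYP-D3(BJ)/def2-SVP in the gas phase.

And where does the step end? The path closes with a reaction energy that comes to -76.6 kcal/mol between the minima at the two ends of the path, in free energy (low modes after Grimme, 1 M) at PBE0-D3(BJ)/def2-TZVP//B3LYP-D3(BJ)/def2-SVP in the gas phase.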